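Let us begin with what the board shows us. The furan `CO[c:6]1[cH:5][cH:2][cH:4]o1` has its methoxy group on C6, one of the two ring carbons bonded to the ring oxygen; the other such carbon, C4, carries only hydrogen. The alkene `C/[CH:9]=[CH:7]/C#N` has two ends: C7 bears the cyano group and C9 bears the methyl group. Either end of the alkene can meet C6, so we have a fork.

If C6 bonds to C9 and C4 to C7, we are on a meta path, written here for the endo case: `CO[c:6]1o[cH:4][cH:2][cH:5]1.C/[CH:9]=[CH:7]/C#N>>CO[C@:6]12O[C@H:4]([CH:2]=[CH:5]1)[C@H:7](C#N)[C@H:9]2C`. If C6 bonds to C7 and C4 to C9, we are on an ortho path, again for the endo case: `CO[c:6]1o[cH:4][cH:2][cH:5]1.C/[CH:9]=[CH:7]/C#N>>CO[C@@:6]12O[C@@H:4]([CH:2]=[CH:5]1)[C@H:9](C)[C@H:7]2C#N`. Each pairing comes once as endo and once as exo, and in all four paths the reacting atoms form a ring of six atoms. Two bonds form each time, C5-C2 rises to a double bond, and the old alkene bond between C7 and C9 drops to a single bond.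

What would we expect from the structures alone? The forecaster reasoned that the methoxy group on C6 would concentrate the largest coefficient of the furan's highest occupied orbital on C4. It reasoned that the cyano group on C7 would leave the largest coefficient of the alkene's empty orbital on C9. The forecaster expected that C4 with C9 and C6 with C7 would be the strongest orbital match. The meta paths should suffer a mismatch of coefficients, and they should also put the methyl group next to C6. Within each pair the forecaster judged that the slender cyano group would overlap weakly with the diene framework, and that the endo member should lie below the exo member. The forecaster expected that the barriers would rise from endo ortho through exo ortho and endo meta to exo meta.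

What follows is electronic energy at ωB97M-V/def2-TZVP on geometries from B3LYP-D3(BJ)/def2-SVP in the gas phase wherever nothing else is named, with each barrier counted from the separated molecules. On the ordering of the four paths, the blind forecast that the barriers would rise in the order the endo ortho path, the exo ortho path, the endo meta path and the exo meta path does not hold: in rising order of the barrier in electronic energy above the separated molecules at ωB97M-V/def2-TZVP//B3LYP-D3(BJ)/def2-SVP in the gas phase: the exo ortho path, 17.6 kcal/mol, and the endo ortho path, 17.7 kcal/mol, about the same; the exo meta path, 20.6 kcal/mol; the endo meta path, 22.3 kcal/mol.

Now we go to the saddle points themselves, and for the progress of the new bonds we fix one meaning: by bond order is meant the Wiberg bond order in the IAO basis, at B3LYP-D3(BJ)/def2-SVP.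

Take the endo ortho path. The optimised structure has C6-C7 at 2.40 Å and C4-C9 at 1.92 Å at the transition state of the endo ortho path. C6-C7 has covered 27% of the way to its product bond order, and C4-C9 has covered 59% of the way to its product bond order. Put in one line, C4-C9 is further along than C6-C7 at the transition state of the endo ortho path.

The exo member of this pairing comes next, and here C6-C7 at the transition state of the exo ortho path, 2.61 Å, is longer than C4-C9, 1.86 Å. C6-C7 has covered 19% of the way to its product bond order at the transition state of the exo ortho path, and C4-C9 has covered 62% of the way to its product bond order. In the same vein, at the transition state of the exo ortho path, C6-C7 is less advanced than C4-C9.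

We turn to the meta pairing, with its other partners. In the endo geometry, C6-C9 at the transition state of the endo meta path, 2.10 Å, is shorter than C4-C7, 2.14 Å. C6-C9 has covered 47% of the way to its product bond order at the transition state of the endo meta path, and C4-C7 has covered 44% of the way to its product bond order. Read side by side, C6-C9 and C4-C7 are about equally far along at the transition state of the endo meta path.

That leaves the exo meta geometry, where C6-C9 at the transition state of the exo meta path, 2.04 Å, is shorter than C4-C7, 2.20 Å. C6-C9 has covered 50% of the way to its product bond order at the transition state of the exo meta path, and C4-C7 has covered 41% of the way to its product bond order.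

Stepping back from the four geometries, the transition state is central in all four paths.

Now we set the barriers beside each other, starting with the two ortho paths. The barrier in electronic energy above the separated molecules at ωB97M-V/def2-TZVP//B3LYP-D3(BJ)/def2-SVP in the gas phase of the exo ortho path and that of the endo ortho path lie 0.1 kcal/mol apart, which counts as about the same. The exo ortho path and the endo ortho path lie too close to name a winner.

Across the fork, within the exo arrangement, the barrier in electronic energy above the separated molecules at ωB97M-V/def2-TZVP//B3LYP-D3(BJ)/def2-SVP in the gas phase of the exo ortho path lies 3.0 kcal/mol below that of the exo meta path. Going from that same exo ortho geometry to the endo meta one, the barrier in electronic energy above the separated molecules at ωB97M-V/def2-TZVP//B3LYP-D3(BJ)/def2-SVP in the gas phase of the endo meta path lies 4.7 kcal/mol above that of the exo ortho path.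

And what about the two ends of each reaction, once everything has relaxed? In rising order of the reaction energy in electronic energy between the separate, relaxed molecules of the two sides at ωB97M-V/def2-TZVP//B3LYP-D3(BJ)/def2-SVP in the gas phase: the endo meta path, -16.7 kcal/mol, and the endo ortho path, -16.6 kcal/mol, and the exo meta path, -15.8 kcal/mol, about the same; the exo ortho path, -14.7 kcal/mol.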